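I start with what is drawn. The azide is `FC(F)(F)c1ccc([N:6]=[N+:2]=[N-:9])cc1`. It is a chain of three nitrogens. N6 carries the aryl ring, and that ring bears a trifluoromethyl group para to N6. N2 is the central nitrogen, with a formal plus charge. N9 is the terminal nitrogen, with a formal minus charge and no substituent.

The alkene is `C/[CH:3]=[CH:8]\OC(F)(F)F`. C3 carries a methyl group and one hydrogen. C8 carries one hydrogen and a trifluoromethoxy group, bonded through its oxygen. Neither carbon is left bare, and the two ends differ.

So I have two ends on the azide and two ends on the alkene. That gives two ways to pair them, and I write both down.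

One pairing is `FC(F)(F)c1ccc([N:6]=[N+:2]=[N-:9])cc1.C/[CH:3]=[CH:8]\OC(F)(F)F>>C[C@@H:3]1[N:6](c2ccc(C(F)(F)F)cc2)[N:2]=[N:9][C@@H:8]1OC(F)(F)F`. There N6-C3 forms and N9-C8 forms. I call this the path with the trifluoromethoxy-bearing carbon at terminal nitrogen.

The other pairing is `FC(F)(F)c1ccc([N:6]=[N+:2]=[N-:9])cc1.C/[CH:3]=[CH:8]\OC(F)(F)F>>C[C@@H:3]1[N:9]=[N:2][N:6](c2ccc(C(F)(F)F)cc2)[C@@H:8]1OC(F)(F)F`. There N6-C8 forms and N9-C3 forms. I call this the path with the trifluoromethoxy-bearing carbon at substituted nitrogen.

Two bonds form on each path. Each drawn product has a ring of five atoms: N6, N2, N9, C3 and C8. In both products C3-C8 drops to a single bond, and N6-N2 drops to a single bond as well. The atoms are the same. The fork lies in the pairing alone.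

Now the blind forecast on this fork. The forecaster reasoned that the oxygen on C8 would push electron density onto C3. It thought that C3 would be the nucleophilic carbon and C8 the electrophilic one. The forecaster reasoned that the alkene would mainly donate into the azide. N9 was thought to be the electrophilic end, open to attack by C3. N6 should then end up on C8, and the oxygen lone pair should stabilize the developing positive character there. The reverse pairing should leave no good way to stabilize the charge buildup. The forecaster expected that the path with the trifluoromethoxy-bearing carbon at substituted nitrogen would have the lower barrier.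

Unless something else is named, an energy here is an electronic energy at ωB97M-V/def2-TZVP on geometries from B3LYP-D3(BJ)/def2-SVP in the gas phase and a barrier is counted from the separated molecules.

The blind forecast that the trifluoromethoxy-bearing carbon at substituted nitrogen path would have the lower barrier does not hold: the barrier in electronic energy above the separated molecules at ωB97M-V/def2-TZVP//B3LYP-D3(BJ)/def2-SVP in the gas phase on the trifluoromethoxy-bearing carbon at substituted nitrogen path, 21.1 kcal/mol, and that on the trifluoromethoxy-bearing carbon at terminal nitrogen path, 22.0 kcal/mol, are about the same.

I put the two paths side by side. The barrier in electronic energy above the separated molecules at ωB97M-V/def2-TZVP//B3LYP-D3(BJ)/def2-SVP in the gas phase of the trifluoromethoxy-bearing carbon at terminal nitrogen path and that of the trifluoromethoxy-bearing carbon at substituted nitrogen path lie 0.9 kcal/mol apart, which counts as about the same. The trifluoromethoxy-bearing carbon at substituted nitrogen path and the trifluoromethoxy-bearing carbon at terminal nitrogen path lie too close to name a winner.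

I go on to the two transition states, and each has its reacting atoms in a ring of five. I want a second measure beside the lengths. The bond orders are of Wiberg's kind, in the IAO basis, at B3LYP-D3(BJ)/def2-SVP.

I begin with the trifluoromethoxy-bearing carbon at terminal nitrogen path. The optimised structure has 2.18 Å for N6-C3 and 2.09 Å for N9-C8 at the transition state of the trifluoromethoxy-bearing carbon at terminal nitrogen path. In the same structure, N6-C3 stands at 33% of its change in bond order, and N9-C8 stands at 39% of its change in bond order.

Now I turn to the trifluoromethoxy-bearing carbon at substituted nitrogen path. The calculation has 2.19 Å for N6-C8 and 2.06 Å for N9-C3 at the transition state of the trifluoromethoxy-bearing carbon at substituted nitrogen path. Here N6-C8 stands at 29% of its change in bond order, and N9-C3 stands at 40% of its change in bond order.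

Where do the two saddle points stand on their paths? The transition state is early in both paths.

I set the two new bonds of each structure against each other. N9-C8 at the transition state of the trifluoromethoxy-bearing carbon at terminal nitrogen path, 2.09 Å, is shorter than N6-C3, 2.18 Å. N9-C3 at the transition state of the trifluoromethoxy-bearing carbon at substituted nitrogen path, 2.06 Å, is shorter than N6-C8, 2.19 Å.

Next I look at the two ring products. One is `C[C@H:3]1[C@@H:8](OC(F)(F)F)[N:9]=[N:2][N:6]1c1ccc(C(F)(F)F)cc1`, with the aryl nitrogen N6 bonded to the methyl-bearing C3. The other is `C[C@@H:3]1[N:9]=[N:2][N:6](c2ccc(C(F)(F)F)cc2)[C@@H:8]1OC(F)(F)F`, with N6 bonded to the oxygen-bearing C8. Now their energies. The reaction energy in electronic energy between the separate, relaxed molecules of the two sides at ωB97M-V/def2-TZVP//B3LYP-D3(BJ)/def2-SVP in the gas phase on the trifluoromethoxy-bearing carbon at substituted nitrogen path, -33.5 kcal/mol, is lower than that on the trifluoromethoxy-bearing carbon at terminal nitrogen path, -29.5 kcal/mol.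

One question remains: what do the barriers look like at the level of the geometries? The barrier in electronic energy above the separated molecules at B3LYP-D3(BJ)/def2-SVP in the gas phase on the trifluoromethoxy-bearing carbon at substituted nitrogen path, 14.4 kcal/mol, is lower than that on the trifluoromethoxy-bearing carbon at terminal nitrogen path, 15.7 kcal/mol.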